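In `c1(CNc2c(F)c(c([c:4]c2)N(C(=O)OC2CC2)C[CH:1]=[CH2:6])N)ncc(C(F)(F)F)cc1>>c1(CNc2c[c:4]3[C@@H:1](CN(C(OC4CC4)=O)c3c(c2F)N)[CH2:6])ccc(cn1)C(F)(F)F` the one bond to make is C1-C4, and no bond is drawn as breaking. C6-C1, a double bond in the reactant, becomes single.

As drawn, the step is an attack of an aryl radical on an allyl group that makes a five-membered ring.

What stands around the reacting atoms? In the reactant C4 bears the unpaired electron and belongs to the benzene ring. One of its ring neighbours bears a hydrogen; the other bears the nitrogen that carries the allyl group and a carbamate group with a cyclopropyl ring. C1 is the inner carbon of the allyl group, bonded to C6 and to the methylene group on that nitrogen. Further round the benzene ring lie an amino group, a fluorine and a secondary amine linked to a pyridine ring with a trifluoromethyl group. In the product C1 is a member of the new ring, and C6 is a methylene end outside it, bearing the unpaired electron.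

How far apart are C1 and C4 in the transition state, and how long is C6-C1 there? The optimised saddle point shows C1-C4 of length 2.30 Å at the saddle point, with C6-C1 of length 1.35 Å at the saddle.

And on the two sides of the step? The computation shows C6-C1 at 1.32 Å at the reactant end of the path and C6-C1 measuring 1.48 Å at the product end, and the new bond appears as C1-C4 measuring 1.52 Å at the product end of the path.

What is the barrier, and where does the step finish? The coordinates and energies were obtained with a neural network potential, OrbMol v2. For the energies, counting starts at the minimum on the reactant side, in gas-phase electronic energy. This step has a barrier of 3.9 kcal/mol. Its balance is a reaction energy of -33.3 kcal/mol, from start to end of the path. The path was traced from one initial conformer. The potential was built to copy ωB97M-V/def2-TZVPD.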